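At first sight of the structures, the forecaster thought of a single transition state carrying the whole change. The step as drawn is `CC[N+:2](=[CH2:9])[O-:1].FC(F)[C:4]#[CH:6]>>CC[N:2]1[CH2:9][CH:6]=[C:4](C(F)F)[O:1]1`. As drawn, from left to right, this step is a 1,3-dipolar cycloaddition of a nitrone to an alkyne. Partner A is `[CH2:9]=[N+:2]([O-:1])CC`, which bears O1, N2 and C9, and partner B is `[CH:6]#[C:4]C(F)F`, which bears C4 and C6.

In partner A, N2 carries an ethyl group, the formal positive charge and a double bond to the methylene end C9, while O1 on N2 bears the formal negative charge. In partner B, C4 and C6 are joined by the triple bond; C4 bears the difluoromethyl group and C6 a hydrogen. Two bonds must form, C9-C6 and O1-C4, and the atoms O1, N2, C9, C6 and C4 close a five-membered ring. C9-N2 drops to a single bond, and C6-C4 ends as a double bond inside that ring.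

The forecaster reasoned that the difluoromethyl group would pull electron density out of the triple bond and leave C6 as the electrophilic site. The forecaster mistakenly thought that the unsubstituted C9 should carry the larger share of nucleophilic character, which in a nitrone belongs to the oxygen. On the forecaster's premise, C9-C6 should be the more advanced bond, and O1-C4 should be noticeably longer. The forecaster reasoned that the oxygen end would complete the ring as density flowed back toward C4. The transition state was expected to be central, roughly midway along the path. The forecaster judged that the withdrawing group would lower the acceptor orbital of the alkyne, and it inferred a definite free energy of activation above the complex from that.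

The geometry of the saddle point is the natural place to begin. The optimised structure has a C9-C6 distance of 2.17 Å at the transition state. The forecast of 2.15 Å for C9-C6 came out 0.02 Å too short, which counts as a hit. The closed ring has a C9-C6 distance of 1.51 Å at the product end of the path. On the oxygen side, the saddle point has an O1-C4 distance of 2.12 Å at the transition state. The forecast of 2.32 Å for O1-C4 came out 0.20 Å too long. In the closed ring this pair of atoms stands at an O1-C4 distance of 1.36 Å at the product end of the path.

Distances alone leave open how much bonding is present at the saddle point, and bond orders address that. By bond order is meant the Wiberg bond order in the IAO basis, by charge the IAO charge, at B3LYP-D3(BJ)/def2-SVP. The three bonds of the old framework stand at a C9-N2 bond order of 1.40 at the transition state, a C6-C4 bond order of 2.49 and an N2-O1 bond order of 1.24. The new bonds stand at a C9-C6 bond order of 0.36 and an O1-C4 bond order of 0.30. How far have they come? C9-C6 has made 35% of its change in bond order, and O1-C4 has made 27% of its change in bond order. On average the two forming bonds stand at 31% of their change in bond order. The blind forecast that the transition state would be central does not hold: this is an early transition state.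

What remains is the price of reaching this geometry. Unless something else is named, barriers are counted from the complex of the two partners and given in free energy (low modes after Grimme, 1 M), in the gas phase, at ωB97M-V/def2-TZVP//B3LYP-D3(BJ)/def2-SVP. The calculation assigns 11.1 kcal/mol of electronic energy to distort partner A into its transition-state shape at B3LYP-D3(BJ)/def2-SVP in the gas phase. Partner B needs 10.0 kcal/mol of electronic energy to distort partner B into its transition-state shape at B3LYP-D3(BJ)/def2-SVP in the gas phase. The other term at this geometry is an electronic interaction energy of -18.1 kcal/mol between the two distorted partners at the transition state at B3LYP-D3(BJ)/def2-SVP in the gas phase. The step as a whole carries a reaction energy of -41.7 kcal/mol between the minima at the two ends of the path, in free energy (low modes after Grimme, 1 M) at ωB97M-V/def2-TZVP//B3LYP-D3(BJ)/def2-SVP in the gas phase. The climb to the saddle point comes in two figures here. One is a barrier of 3.1 kcal/mol above the separated molecules, in electronic energy at B3LYP-D3(BJ)/def2-SVP in the gas phase. The other is a barrier of 17.2 kcal/mol above the complex of the two partners, in free energy (low modes after Grimme, 1 M) at ωB97M-V/def2-TZVP//B3LYP-D3(BJ)/def2-SVP in the gas phase. The blind forecast of 21.0 kcal/mol for the barrier in free energy (low modes after Grimme, 1 M) above the complex of the two partners at ωB97M-V/def2-TZVP//B3LYP-D3(BJ)/def2-SVP in the gas phase came out 3.8 kcal/mol too high.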